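`c1ccc(O[C:8](=[CH2:6])[N-:2][N+:3]#[C:7]c2ccccc2)cc1`

Four bonds need attention here, C7-C6, N2-C8, C7-N3 and C8-C6, and they sit in this reaction: `c1ccc(O[C:8](=[CH2:6])[N-:2][N+:3]#[C:7]c2ccccc2)cc1>>c1ccc(O[C:8]2=[N:2][N:3]=[C:7](c3ccccc3)[CH2:6]2)cc1`. The step drawn here, read from left to right, is a 1,5-electrocyclisation of an N-vinyl nitrile imine.

C7-C6 is the one new bond, and it forms between the two ends of an open chain of five atoms. That chain runs from C6 through C8, N2 and N3 to C7. C6 is a methylene end with two hydrogens, joined by a double bond to C8. C8 carries a phenoxy group through its oxygen and is also bonded to N2. N2 is drawn with a formal negative charge and N3 with a formal positive charge, so the two formal charges sit on neighbouring nitrogen atoms and the molecule as a whole is neutral. C7 carries a phenyl group and is joined to N3 by a triple bond.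

The other three bonds stay between the same atoms and change order. C8-C6 drops to a single bond. N2-C8 rises to a double bond. C7-N3, triple as drawn in the reactant, drops to a double bond. No bond breaks, and no hydrogen changes its atom. The phenoxy group stays on C8, the phenyl group stays on C7, and no bond of either phenyl ring changes.

What is new in the product, `c1ccc(O[C:8]2=[N:2][N:3]=[C:7](c3ccccc3)[CH2:6]2)cc1`, is a five-membered ring closed by C7-C6, with C6 as a methylene carbon in that ring, and neither nitrogen carries a formal charge.

Both barriers count from the reactant at its lowest located minimum, at B3LYP-D3(BJ)/def2-SVP in the gas phase, with geometries and harmonic frequencies of that level; in this class one molecule passes through the saddle point. Zero-point energy is what a molecule's vibrations keep at absolute zero; a barrier takes in its change from starting point to saddle point. 18.5 kcal/mol in electronic energy, 17.9 kcal/mol with zero-point energy: a correction of -0.6 kcal/mol. 99 reactions of the class are counted: their median correction is -0.7 kcal/mol, and four of five run from -0.8 kcal/mol to -0.5 kcal/mol. What to try on a further reaction of the class: take off 0.7 kcal/mol, allow a margin of 0.2 kcal/mol; at least four cases in five stayed inside that. For this reaction the median correction gives 17.8 kcal/mol, the computed barrier 17.9 kcal/mol: a gap of 0.1 kcal/mol, inside the margin.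

How often such an estimate holds was counted on some computed cases of the class; for further cases it may hold less often.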